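We begin with what the forecaster can see, and what it cannot. On the board it has the two structures, the bonds that change, the level, the medium and the question. It has no number of the calculation.

We write the step out: `Clc1cc[n:7]cc1.C[CH2:6][Cl:3]>>C[CH2:6][n+:7]1ccc(Cl)cc1.[Cl-:3]`. The step drawn here, read from left to right, is a Menshutkin-type alkylation of an azine at nitrogen by an alkyl halide. Partner A is `Clc1cc[n:7]cc1`, which bears N7, and partner B is `C[CH2:6][Cl:3]`, which bears Cl3 and C6.

Let us read the drawing slowly. N7 is the nitrogen of a six-membered ring, and a chlorine stands on the ring carbon across from it. C6 is the methylene carbon of the ethyl group, joined to a methyl group on one side and to Cl3 on the other. N7-C6 forms and C6-Cl3 breaks. On the right of the arrow N7 carries a formal positive charge, and Cl3 stands alone as chloride.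

Now the reasoning from the structures alone. The forecaster reasoned that the ring chlorine would weaken N7 as a nucleophile. The forecaster expected the methyl group on C6 to get in the way a bit and to give little electronic help. The forecaster judged chloride an adequate leaving group and nothing outstanding. The forecaster guessed a single figure for the barrier above the complex of the two partners. The forecaster expected C6-Cl3 to be stretched at the saddle point and N7-C6 to be still long. It reasoned that the weakened nucleophile would shift the saddle point somewhat toward the product side, and that the saddle point would still be close to synchronous. It guessed one length for each bond, and it concluded that the saddle point would be central.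

We turn to the calculation, and to the bond that has to break. The path opens with C6-Cl3 measuring 1.84 Å at the reactant end of the path, and the optimised saddle point has C6-Cl3 measuring 2.36 Å at the transition state. The forecast of 2.35 Å for C6-Cl3 came out 0.01 Å too short, which counts as a hit.

Now we look across C6 to the incoming nitrogen. The same structure has N7-C6 measuring 2.21 Å. The forecast of 2.05 Å for N7-C6 came out 0.16 Å too short. At the other end of the path we find N7-C6 measuring 1.49 Å at the product end of the path.

The three atoms at the centre of all this form an angle N7-C6-Cl3 of 163° at the transition state. The saddle point carries a single imaginary frequency of 419i cm-1. Of the stretching of the two forming and breaking bonds in the imaginary mode, N7-C6 makes up 48%. The path has a single stage.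

Next we follow the electrons. Charges are IAO charges and bond orders are Wiberg bond orders in the IAO basis, at B3LYP-D3(BJ)/ma-def2-SVP (with p functions on hydrogen). The path begins with Cl3 with a charge of -0.19 e at the reactant end of the path, and the saddle point has Cl3 with a charge of -0.66 e at the transition state. On the ring side we read N7 with a charge of -0.32 e at the reactant end of the path and then N7 with a charge of -0.20 e at the transition state. At the carbon in between we read C6 with a charge of -0.19 e at the reactant end of the path and then C6 with a charge of -0.04 e at the transition state. Partner A has given up 0.22 e of charge at the transition state, and partner B has taken up 0.22 e of charge at the transition state.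

Now the two bonds themselves. The saddle point holds an N7-C6 bond order of 0.29 at the transition state and a C6-Cl3 bond order of 0.45. N7-C6 has made 32% of its change in bond order, and C6-Cl3 has made 52% of its change in bond order. On average the two forming and breaking bonds stand at 42% of their change in bond order. The blind forecast that the transition state would be central holds: the saddle point is central. At the transition state, C6-Cl3 is further along than N7-C6, and the calculation assigns a synchronicity of 0.75 at the transition state. By these bond orders, the saddle point is less synchronous than the forecaster expected.

That leaves the energy. Energies are given in electronic energy at ωB97M-V/def2-TZVP//B3LYP-D3(BJ)/ma-def2-SVP (with p functions on hydrogen) in a conductor-like polarizable continuum model of acetonitrile, unless something else is named, and a barrier is counted from the complex of the two partners; the geometries were optimised in that medium too. At the frontier orbitals, the gap from the HOMO of partner A to the LUMO of partner B at B3LYP-D3(BJ)/ma-def2-SVP (with p functions on hydrogen), 7.8 eV, is larger than the gap from the HOMO of partner B to the LUMO of partner A at B3LYP-D3(BJ)/ma-def2-SVP (with p functions on hydrogen), 6.9 eV.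

What does it cost to bend the two molecules into their saddle-point shapes? The electronic distortion energy of partner A at B3LYP-D3(BJ)/ma-def2-SVP (with p functions on hydrogen) in a conductor-like polarizable continuum model of acetonitrile, 0.2 kcal/mol, is smaller than that of partner B, 21.5 kcal/mol. Set against that cost is an electronic interaction energy of -8.1 kcal/mol between the two distorted partners at the transition state at B3LYP-D3(BJ)/ma-def2-SVP (with p functions on hydrogen) in a conductor-like polarizable continuum model of acetonitrile. The path as a whole comes with a -14.1 kcal/mol reaction energy in electronic energy between the minima at the two ends of the path at ωB97M-V/def2-TZVP//B3LYP-D3(BJ)/ma-def2-SVP (with p functions on hydrogen) in a conductor-like polarizable continuum model of acetonitrile.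

Two barriers go on the board. One is a 13.7 kcal/mol barrier in electronic energy above the separated molecules at B3LYP-D3(BJ)/ma-def2-SVP (with p functions on hydrogen) in a conductor-like polarizable continuum model of acetonitrile. The other is a 23.7 kcal/mol barrier in electronic energy above the complex of the two partners at ωB97M-V/def2-TZVP//B3LYP-D3(BJ)/ma-def2-SVP (with p functions on hydrogen) in a conductor-like polarizable continuum model of acetonitrile. The blind forecast of 26.0 kcal/mol for the barrier in electronic energy above the complex of the two partners at ωB97M-V/def2-TZVP//B3LYP-D3(BJ)/ma-def2-SVP (with p functions on hydrogen) in a conductor-like polarizable continuum model of acetonitrile came out 2.3 kcal/mol too high.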